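`C=CC[N:4]=[N+:1]=[N-:7].C[C:2]([N+](=O)[O-])=[CH2:9]>>C=CC[N:4]1[N:1]=[N:7][C@:2](C)([N+](=O)[O-])[CH2:9]1`

`C[N:4]=[N+:1]=[N-:7].C[C:2]([N+](=O)[O-])=[CH2:9]>>C[N:4]1[N:1]=[N:7][C@:2](C)([N+](=O)[O-])[CH2:9]1`

Taken from left to right as drawn, each of the two reactions is a 1,3-dipolar cycloaddition of an azide to an alkene.

The two drawings differ at one spot: the allyl member carries an allyl group on N4 of the azide, and the methyl member carries a methyl group there. On the left-hand side of each reaction stand two separate molecules, the azide and the same nitroalkene. The azide is a chain of three nitrogens, N4, N1 and N7, with N1 in the middle. The nitroalkene has a carbon-carbon double bond between C2 and C9; C2 bears a nitro group and a methyl group of its own, and C9 is a methylene end. On the right-hand side of each reaction stands one molecule, with a ring of five atoms: N4, N1, N7, C2 and C9. That ring has two new bonds, N4-C9 and N7-C2, in both reactions. C9-C2 drops to a single bond, and so does N4-N1. No pair of atoms bonded on the left has come apart on the right. The changed group sits directly on N4, an atom that takes on a new bond: at the end of the azide chain on the left, and on a ring nitrogen on the right.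

Neither the kind of energy nor the medium changes: each number is an electronic reaction energy in the gas phase; reactants and products keep the structures optimised at B3LYP-D3(BJ)/def2-SVP, at whichever level their energy is computed; reaction energies are ranked with their signs, the more negative being the lower, and not ranked at 1.0 kcal/mol or less apart; both reaction energies are defined alike: the difference between the separate, relaxed molecules of the two sides, with the left-hand side subtracted.

For the reaction energy at B3LYP/def2-SVP the calculation returns -22.2 kcal/mol for the allyl member and -22.1 kcal/mol for the methyl member; neither is named as the lower, since 0.1 kcal/mol is too close to call.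

At B3LYP-D3(BJ)/def2-SVP, -29.7 kcal/mol is computed as the reaction energy of the allyl member, -28.2 kcal/mol as that of the methyl member: the allyl member is lower in reaction energy by 1.5 kcal/mol.

The methyl member's reaction energy less the allyl member's equals the energy of an exchange on paper, in which the methyl member's reaction runs forwards and the allyl member's backwards.

The shifts from B3LYP/def2-SVP to B3LYP-D3(BJ)/def2-SVP are -7.5 kcal/mol (the allyl member) and -6.1 kcal/mol (the methyl member); with its sign, the difference is +0.1 kcal/mol before and +1.5 kcal/mol after the change, 1.4 kcal/mol apart.

For 490 counted pairs from 505 reactions of the class, a reaction energy shifts by 7.2 kcal/mol in the median, a difference by 0.7 kcal/mol (sizes only); eight in ten differences change by 1.2 kcal/mol at most; for the 353 pairs that can be ranked at B3LYP/def2-SVP, the ranking at B3LYP-D3(BJ)/def2-SVP is the same in 310, reversed in none and too close to call in 43; this pair is one of the pairs counted for the class.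

For one more pair from the class, the difference at B3LYP-D3(BJ)/def2-SVP can be put equal to the one at B3LYP/def2-SVP, a rule that is off by 1.2 kcal/mol or less eight times out of ten; in 310 of the 353 ranked pairs the lower member stays the same; one reaction energy alone shifts by 7.2 kcal/mol in the median, at least double the 0.7 kcal/mol of a difference; whether either level is right in itself, these counts do not say.

This pair's own difference changes by 1.4 kcal/mol between the two settings, outside the rule's 1.2 kcal/mol; at B3LYP/def2-SVP no lower member can be named, while at B3LYP-D3(BJ)/def2-SVP the allyl member lies lower.

How often such an estimate holds was counted on some computed cases of the class; for further cases it may hold less often.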